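`C/[N:9]=[N+:4](\C)[N-:8]C(=O)C(F)F.FC(F)(F)[C:1]#[CH:2]>>C[N:9]1[N:4](C)[N:8](C(=O)C(F)F)[CH:2]=[C:1]1C(F)(F)F`

`C/[N:9]=[N+:4](\C)[N-:8]C(=O)C(F)F.FC(F)[C:1]#[CH:2]>>C[N:9]1[N:4](C)[N:8](C(=O)C(F)F)[CH:2]=[C:1]1C(F)F`

The two reactions shown share their class: either one, taken from left to right as drawn, is a 1,3-dipolar cycloaddition of an azimine to an alkyne.

One atom separates the two drawings: a fluorine on the group at C1 of the trifluoromethyl member is a hydrogen in the difluoromethyl member. On the left-hand side of each reaction stand two separate molecules. One is the azimine, a chain of three nitrogens: N9 carries a methyl group and is double-bonded to N4, N4 carries a methyl group and a positive charge, and N8 carries a negative charge and the difluoroacetyl group. The other is a terminal alkyne, with C1 triple-bonded to C2 and C2 carrying a hydrogen. The right-hand side of each reaction is one molecule, a five-membered ring of N9, N4, N8, C2 and C1. Two bonds are new there: N9-C1 and N8-C2. N9-N4, double on the left, is drawn single on the right. C1-C2, triple on the left, is drawn double on the right. The charges on N4 and N8 are gone from the drawing. No pair of atoms bonded on the left is separated on the right. The changed group sits directly on C1 on both sides, an atom whose bonds change: on an alkyne carbon on the left, on a ring carbon on the right. The fluorine or hydrogen that differs stands on the group's own carbon, which is bonded to C1.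

Which member has the lower, that is the more negative, reaction energy is said only for differences above 1.0 kcal/mol; the level B3LYP-D3(BJ)/def2-SVP and electronic energy are common to the four reaction energies; both reaction energies are defined alike: the difference between the separate, relaxed molecules of the two sides, with the left-hand side subtracted; the same structures, those optimised in the gas phase, are used in both media. Taken in the gas phase, the reaction energy is -70.6 kcal/mol in the trifluoromethyl member's case and -69.9 kcal/mol in the difluoromethyl member's; with a difference of 0.7 kcal/mol no lower member is named. In a conductor-like polarizable continuum model of acetonitrile the trifluoromethyl member shows a reaction energy of -62.1 kcal/mol, the difluoromethyl member one of -60.9 kcal/mol; the trifluoromethyl member's reaction energy is the lower of the two, by 1.2 kcal/mol. Run the difluoromethyl member's reaction forwards and the trifluoromethyl member's backwards, on paper: the energy of that exchange is the difluoromethyl member's reaction energy less the trifluoromethyl member's. Between the gas phase and the conductor-like model of acetonitrile the shifts in reaction energy are +8.5 kcal/mol for the trifluoromethyl member, +9.0 kcal/mol for the difluoromethyl member; the difference between the two changes by 0.5 kcal/mol, from +0.7 kcal/mol to +1.2 kcal/mol. From 377 reactions of this class 570 pairs were formed and counted: a reaction energy shifts by 6.7 kcal/mol in the median, a difference by 1.4 kcal/mol (sizes only); eight in ten differences change by 3.1 kcal/mol at most; a lower member is named in the gas phase in 447 pairs; in the conductor-like model of acetonitrile that member stays lower in 399, gives way in 4, and the call is too close in 44; this pair was itself counted. In the case of one more pair from this class, take the difference as it stands in the gas phase and use that value in the conductor-like model of acetonitrile: eight pairs out of ten stay within 3.1 kcal/mol; the lower member stays the lower in 399 of 447 pairs that can be ranked; one reaction energy alone shifts by 6.7 kcal/mol in the median, at least double the 1.4 kcal/mol of a difference; the 3.1 kcal/mol reflects how the differences scatter, not how accurate the continuum model is. The rule, applied to this pair, misses by 0.5 kcal/mol, within the 3.1 kcal/mol allowed; no ranking can be given in the gas phase; in the conductor-like model of acetonitrile the trifluoromethyl member is the lower.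

How often such an estimate holds was counted on some computed cases of the class; for further cases it may hold less often.

B3LYP-D3(BJ)/def2-SVP puts the gas-phase reaction energies too low: on the same geometries ωB97M-V/def2-TZVP gives -66.8 kcal/mol for the trifluoromethyl member and -65.7 kcal/mol for the difluoromethyl member.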